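Which bonds have to be made and broken in `C[C:3](C)=[S+:8][O-:5].O=C/[CH:2]=[CH:1]/C(F)(F)F>>C[C:3]1(C)[S:8][O:5][C@H:2](C=O)[C@H:1]1C(F)(F)F`, and what should I keep in mind for a further step of this kind?

Start with the new bonds: C3-C1 and O5-C2 are the two that form. As drawn, from left to right, this step is a 1,3-dipolar cycloaddition of a sulfine (a thiocarbonyl oxide) to an alkene.

Now take the molecules one at a time. The sulfine is `C[C:3](C)=[S+:8][O-:5]`. Its C3 bears two methyl groups and is drawn double-bonded to S8; S8 carries the positive formal charge, and O5, bonded to S8, carries the negative one. The alkene is `O=C/[CH:2]=[CH:1]/C(F)(F)F`. Its C2 bears a formyl group and one hydrogen, its C1 bears a trifluoromethyl group and one hydrogen, and these two groups are drawn trans across the double bond.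

No bond is gone on the product side. C3-S8 drops to a single bond. C1-C2 also drops to a single bond. The product `C[C:3]1(C)[S:8][O:5][C@H:2](C=O)[C@H:1]1C(F)(F)F` is one neutral molecule, with a five-membered ring that runs C3, S8, O5, C2, C1. C1 and C2 are both drawn as stereocentres.

Electronic energies in the gas phase are used throughout; both levels are run on one set of geometries, from B3LYP-D3(BJ)/def2-SVP; a reaction energy is the difference between the separate, relaxed molecules of the two sides. The reaction energy of this step is -38.7 kcal/mol at B3LYP-D3(BJ)/def2-SVP, -31.4 kcal/mol at ωB97M-V/def2-TZVP; that is a shift of +7.3 kcal/mol. Within the class, over 512 counted steps, the shift has a median of +8.1 kcal/mol, eight of ten from +6.5 kcal/mol to +9.6 kcal/mol; this step, one of those counted, lies inside that span. As to a further step of the class, the estimate of the reaction energy at ωB97M-V/def2-TZVP is the value at B3LYP-D3(BJ)/def2-SVP plus 8.1 kcal/mol; the margin is 1.6 kcal/mol, that span's farthest reach from its median; it is the shift's spread that the margin measures: how near either level comes to the true value is another matter. For this step the rule yields -38.7 kcal/mol plus 8.1 kcal/mol, that is -30.6 kcal/mol, against -31.4 kcal/mol at ωB97M-V/def2-TZVP, a gap of 0.8 kcal/mol, inside the margin.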